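Bonds to sort out in `FC(F)(F)[c:5]1[n:3][n:9][n:7](-c2ccccc2Cl)[n:2]1>>FC(F)(F)[C:5]#[N+:2][N-:7]c1ccccc1Cl.[N:3]#[N:9]`: C5-N3 breaks and N7-N9 breaks. Nothing new has to be made between atoms that start apart. The ring is a tetrazole, five atoms around, four of them nitrogen. Those two breaks cut it in two places, and N3 and N9 leave as dinitrogen, still joined to each other, with N3-N9 drawn as a triple bond. The rest stays as one chain: C5 keeps the trifluoromethyl group, N7 keeps the chlorophenyl ring, and C5-N2 is drawn as a triple bond in the product. N2 carries a positive formal charge there and N7 a negative one.

The step drawn here, read from left to right, is a loss of dinitrogen from a 2,5-disubstituted tetrazole to a nitrile imine.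

Open points for this step, to come back to. How high is the saddle point between these two ends? Where does the product side lie against the reactant? And how far does each of those numbers differ from one level to the next, for this one saddle point?

The saddle point and the minima on both sides were optimised at B3LYP-D3(BJ)/def2-SVP in gas phase, and every other level in these notes is a single point on those geometries. Energies are given in electronic energy at B3LYP-D3(BJ)/def2-SVP in the gas phase, unless something else is named, and a barrier is counted from the minimum at the reactant end of the path. In the calculation, the climb to the saddle point comes out as a 36.8 kcal/mol barrier in electronic energy above the minimum at the reactant end of the path at B3LYP-D3(BJ)/def2-SVP in the gas phase. Splitting off dinitrogen comes with a reaction energy of 16.7 kcal/mol in electronic energy between the minima at the two ends of the path at B3LYP-D3(BJ)/def2-SVP in the gas phase.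

Same two questions again, in turn, each answer followed by its shift. What is the climb now? The calculation gives a 36.7 kcal/mol barrier in electronic energy above the minimum at the reactant end of the path at B3LYP/6-31G(d)//B3LYP-D3(BJ)/def2-SVP in the gas phase. For the ends of the path, note down a reaction energy of 17.0 kcal/mol in electronic energy between the minima at the two ends of the path at B3LYP/6-31G(d)//B3LYP-D3(BJ)/def2-SVP in the gas phase. Set against B3LYP-D3(BJ)/def2-SVP, B3LYP/6-31G(d)//B3LYP-D3(BJ)/def2-SVP moves the barrier, counted from the minimum at the reactant end of the path, by 0.1 kcal/mol, which counts as about the same, both in electronic energy in the gas phase.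

On to the next name on my list, and the two questions stay as they were. For the climb, write down a 45.6 kcal/mol barrier in electronic energy above the minimum at the reactant end of the path at PBE0-D3(BJ)/def2-SVP//B3LYP-D3(BJ)/def2-SVP in the gas phase. Splitting off dinitrogen comes with a reaction energy of 27.1 kcal/mol in electronic energy between the minima at the two ends of the path at PBE0-D3(BJ)/def2-SVP//B3LYP-D3(BJ)/def2-SVP in the gas phase. Set against B3LYP-D3(BJ)/def2-SVP, PBE0-D3(BJ)/def2-SVP//B3LYP-D3(BJ)/def2-SVP raises the barrier, counted from the minimum at the reactant end of the path, by 8.8 kcal/mol, both in electronic energy in the gas phase.

That leaves one name for this saddle point. The climb comes to a 48.7 kcal/mol barrier in electronic energy above the minimum at the reactant end of the path at ωB97X-D/def2-SVP//B3LYP-D3(BJ)/def2-SVP in the gas phase. The step as drawn carries a reaction energy of 25.6 kcal/mol in electronic energy between the minima at the two ends of the path at ωB97X-D/def2-SVP//B3LYP-D3(BJ)/def2-SVP in the gas phase. Set against B3LYP-D3(BJ)/def2-SVP, ωB97X-D/def2-SVP//B3LYP-D3(BJ)/def2-SVP raises the barrier, counted from the minimum at the reactant end of the path, by 11.9 kcal/mol, both in electronic energy in the gas phase. Outside that comparison, ωB97M-V/def2-TZVP, which benchmarks usually find more accurate, gives this step a reaction energy of +20.5 kcal/mol on the same geometries. ωB97M-V/def2-TZVP also gives this step a barrier of 46.8 kcal/mol, though there it is not clearly the better level.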